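`C[N+:8]([C-:9](Cl)[CH:1]=[CH2:7])=[CH2:6]>>C[N:8]1[C:9](Cl)=[CH:1][CH2:7][CH2:6]1`

`C[Si](C)(C)[C-:9]([CH:1]=[CH2:7])[N+:8](C)=[CH2:6]>>C[Si](C)(C)[C:9]1=[CH:1][CH2:7][CH2:6][N:8]1C`

The two reactions shown share their class: either one, taken from left to right as drawn, is a 1,5-electrocyclisation of a C-vinyl azomethine ylide.

Both members are built on the same chain of five atoms, C6, N8, C9, C1 and C7, with a methyl group on N8. The left-hand side of each reaction is an open-chain ylide: N8 bears a formal positive charge and a double bond to the methylene carbon C6, C9 bears a formal negative charge, and C9 is attached to a vinyl unit in which C1 is double-bonded to the terminal carbon C7. The right-hand side is a neutral five-membered ring with one nitrogen atom in it. The new bond C6-C7, absent on the left, closes this ring. N8-C6 drops to a single bond, C1-C7 drops to a single bond, and C9-C1 rises to a double bond; the formal charges on N8 and C9 are gone. The one group that is changed is the substituent on C9: a chlorine atom in the chloro member, a trimethylsilyl group in the trimethylsilyl member. On both sides this group sits directly on C9, an atom whose bond to C1 changes. C9 is no end of the new bond C6-C7: its neighbours C1 and N8 stand between the group and that bond.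

A difference of 1.0 kcal/mol or less is too close to call; above that, the lower reaction energy is the more negative or less positive one; structures are not part of the comparison: reactants and products are those of B3LYP-D3(BJ)/def2-SVP, and so are the harmonic frequencies; the four reaction energies are computed at B3LYP-D3(BJ)/def2-SVP for the gas phase; for both members the reaction energy is taken between the reactant and the product, each at its lowest located minimum, right-hand side less left-hand side; in the free energies the temperature is 298.15 K and each molecule is an ideal gas at 1 atm.

For the reaction energy in electronic energy the calculation returns -37.5 kcal/mol for the chloro member and -41.0 kcal/mol for the trimethylsilyl member; the difference comes to 3.5 kcal/mol, and the lower value belongs to the trimethylsilyl member.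

The chloro member has a reaction energy of -34.8 kcal/mol in free energy, the trimethylsilyl member one of -39.1 kcal/mol; the trimethylsilyl member's reaction energy is the lower of the two, by 4.3 kcal/mol.

Subtracting the chloro member's reaction energy from the trimethylsilyl member's gives the energy of a formal exchange: the trimethylsilyl member's reaction forwards, the chloro member's backwards.

The shifts from electronic energy to free energy are +2.7 kcal/mol (the chloro member) and +1.9 kcal/mol (the trimethylsilyl member); that takes the difference from -3.5 kcal/mol to -4.3 kcal/mol: a change of 0.8 kcal/mol.

Within the class (154 counted pairs from 112 reactions), the median sizes are 2.7 kcal/mol for the shift of a reaction energy and 0.3 kcal/mol for the change of a difference; in eight pairs out of ten the change stays at 0.8 kcal/mol or less; a lower member can be named in electronic energy in 132 pairs: in free energy the same member is lower in 125, the other in none, and the call is too close in 7; this pair is one of the pairs counted for the class.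

If a further pair from the class is to be judged, the difference in free energy can be put equal to the one in electronic energy, a rule that is off by 0.8 kcal/mol or less eight times out of ten; the lower member stays the lower in 125 of 132 pairs that can be ranked; a difference changes by 0.3 kcal/mol in the median, a reaction energy on its own shifts by 2.7 kcal/mol: at least twice as much; whether the harmonic treatment is right in itself, these counts do not say.

In this pair the difference changes by 0.8 kcal/mol, within the rule's 0.8 kcal/mol; the ranking is the same both times: the trimethylsilyl member lies lower in electronic energy and in free energy.

How often such an estimate holds was counted on some computed cases of the class; for further cases it may hold less often.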